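In `COC/[C:8]([C:5](C(F)(F)F)=[O:9])=[C:1](\C)[O:2][C:7](C)=O>>COC/[C:8](=[C:5](\C(F)(F)F)[O:9][C:7](C)=O)[C:1](C)=[O:2]`, the bond to be made is O9-C7 and the bond to be broken is O2-C7. The step drawn here, read from left to right, is a 1,5-shift of an acyl group between the two oxygens of an enol ester of a 1,3-dicarbonyl compound.

What is the reactant? Its central bond is the double bond C8-C1. C1 bears a methyl group and the oxygen O2, and O2 carries an acetyl group, whose carbon is C7. C7 holds a methyl group and a carbonyl oxygen of its own. C8 bears a methoxymethyl group and C5, a ketone carbon. C5 is double-bonded to O9 and carries the trifluoromethyl group.

How are the reacting atoms placed on the double bond? As drawn, O2 and C5 stand on one side of C8-C1, and the methyl group and the methoxymethyl group stand on the other.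

Which atoms does the acetyl group link? In the reactant C7 stands on O2, and in the product it stands on O9. The chain between these two oxygens runs O2, C1, C8, C5, O9. C7 keeps its methyl group and its carbonyl oxygen in the same step.

What happens along that chain? C1-O2 rises to a double bond, C8-C1 drops to a single bond, C5-C8 rises to a double bond, and O9-C5 drops to a single bond.

What is new in the product? C1 is now a ketone carbon bearing its methyl group, and C5 bears the trifluoromethyl group and the acetylated oxygen O9. On the new double bond, the trifluoromethyl group and the methoxymethyl group share one side, and O9 and C1 share the other.

Both barriers are electronic energies in the gas phase, counted from the reactant at its lowest located minimum, on geometries from B3LYP-D3(BJ)/def2-SVP. The barrier of this step: 17.8 kcal/mol at M06-2X/def2-TZVP; 15.6 kcal/mol at ωB97M-V/def2-TZVP; the move, -2.2 kcal/mol. In its class, 160 steps computed alike, the same change comes to -2.1 kcal/mol in the median and to between -2.6 kcal/mol and -1.7 kcal/mol in eight of ten: this step lies inside that span. A next step of this class computed alike: its barrier at M06-2X/def2-TZVP plus the class's median, give or take 0.5 kcal/mol, is what to expect at ωB97M-V/def2-TZVP: it held in eight of ten or more of these steps. For this step too the sum came within the allowance: 15.7 kcal/mol, 0.1 kcal/mol from its barrier at ωB97M-V/def2-TZVP.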